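The step as drawn is `c1ccc([C:2]([S:6][CH2:3][CH:7]=[CH2:5])=[CH2:8])cc1>>c1ccc([C:2](=[S:6])[CH2:8][CH2:5][CH:7]=[CH2:3])cc1`. A phenyl ring sits on C2, and the same carbon carries the sulfur S6 by a single bond and the terminal methylene C8 by a double bond. The step drawn here, read from left to right, is a Claisen-type [3,3]-sigmatropic rearrangement of an allyl vinyl or allyl aryl ether, sulfide or amine. The reactant `[CH2:5]=[CH:7][CH2:3][S:6][C:2](=[CH2:8])c1ccccc1` is a sulfide with two different carbon groups on S6. One is a vinyl unit made of C2 and C8, with the phenyl ring on C2, the carbon bonded to sulfur. The other is an allyl group: the methylene C3 is bonded to S6, the methine C7 stands next to it, and the terminal methylene C5 is joined to C7 by a double bond. Beyond the phenyl ring on C2, the reacting atoms bear hydrogens alone, two each on C8, C3 and C5 and one on C7. The phenyl ring is bonded to the reacting atoms at C2 and has no bond on the list of changes. In the reactant, C8, C2, S6, C3, C7 and C5 form an open chain whose two ends are the methylenes C8 and C5. At the saddle point these reacting atoms form a ring of six atoms, with the shape of a boat. The new carbon-carbon bond C8-C5 forms between those two ends, and S6-C3 breaks. C2-S6 rises to a double bond and C8-C2 drops to a single bond; C3-C7 rises to a double bond and C7-C5 drops to a single bond. The product `[CH2:3]=[CH:7][CH2:5][CH2:8][C:2](=[S:6])c1ccccc1` is a thioketone: S6 now bears C2 alone, C2 keeps its phenyl ring, and a new terminal alkene ends in the methylene C3. Gas phase, electronic energies, barriers from the reactant at its lowest located minimum; the geometries come from B3LYP-D3(BJ)/def2-SVP. From M06-2X/def2-TZVP to ωB97M-V/def2-TZVP this step's barrier goes from 30.1 kcal/mol to 31.9 kcal/mol: by +1.8 kcal/mol. Over 2,091 steps of the class, computed alike, that change has a median of -1.1 kcal/mol; its middle eight tenths run from -1.6 kcal/mol to -0.2 kcal/mol: this step lies over the upper end of that span. In eight of ten or more of these steps the class's median, added to the barrier at M06-2X/def2-TZVP, gave the barrier at ωB97M-V/def2-TZVP to within 0.9 kcal/mol: on a next step of the class computed alike allow for that much. This step's own sum, 29.0 kcal/mol, misses its barrier at ωB97M-V/def2-TZVP by 2.9 kcal/mol: more than the allowance.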